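Which bonds have to be broken and which have to be made in this reaction: `CC(=O)N(C)[C:7]1=[C:4](C)[N:8](C)[C:5](=[O:2])[C:9]1=[O:10]>>CC(=O)N(C)[C:7](/[C:4](C)=[N:8]/C)=[C:9]=[O:10].[C-:5]#[O+:2]`? As drawn, from left to right, this step is a loss of carbon monoxide from a pyrrole-2,3-dione to an imidoylketene. Two bonds break, N8-C5 and C5-C9, and both of them end at C5. No bond forms between atoms that were apart: every other change is a change of order between atoms already joined.

What does the reactant look like? It is one five-membered ring, and you walk round it as C7, C4, N8, C5, C9 and back to C7. C7 and C4 share the double bond of the ring. C4 carries a methyl group, and N8 carries a methyl group too. C5 and C9 are neighbouring carbonyl carbons, C5 with O2 and C9 with O10. C7 carries a nitrogen outside the ring, and that nitrogen bears a methyl group and an acetyl group.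

And what comes out? C5 departs with O2 as a separate two-atom molecule, drawn with a minus charge on C5 and a plus charge on O2: C5-O2 rises to a triple bond. The rest of the molecule is an open chain. In it C9-C7 rises to a double bond, C7-C4 drops to a single bond and N8-C4 rises to a double bond. C9 now stands between C7 and O10 with a double bond to each, the ketene unit, and N8, with its methyl group, is the imine nitrogen on C4.

The geometries come from B3LYP-D3(BJ)/def2-SVP; the barriers, electronic energies in the gas phase, count from the reactant at its lowest located minimum. From B3LYP-D3(BJ)/def2-SVP to B3LYP-D3(BJ)/def2-TZVP this step's barrier goes from 49.2 kcal/mol to 44.3 kcal/mol: by -4.9 kcal/mol. Eight of ten of the 125 steps of its class computed alike show a move between -5.6 kcal/mol and -4.6 kcal/mol, with a median of -5.1 kcal/mol: this step lies inside that span. What to allow for on a next step of this class computed alike: 0.5 kcal/mol around the barrier at B3LYP-D3(BJ)/def2-SVP with the class's median added, as in eight of ten or more of these steps. On this step itself 49.2 kcal/mol with the median added gives 44.1 kcal/mol, 0.2 kcal/mol from the 44.3 kcal/mol at B3LYP-D3(BJ)/def2-TZVP: within that allowance; with nothing added the two barriers lie 4.9 kcal/mol apart; this step is itself among the 125 steps counted.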